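`C[C:7]1(C)[CH:1]=[CH:5][C:4](C(F)F)=[CH:2][S:9]1`

Two methyl groups sit on C7 and a difluoromethyl group sits on C4 in the step `C[C:7]1(C)[CH:1]=[CH:5][C:4](C(F)F)=[CH:2][S:9]1>>C[C:7](C)=[CH:1]/[CH:5]=[C:4](/C(F)F)[CH:2]=[S:9]`. As drawn, from left to right, this step is a six-electron ring opening of a 2H-thiopyran, in which the bond from sulfur to the saturated ring carbon breaks, to an open-chain thiocarbonyl compound with a cis middle double bond. In the reactant, the six-membered ring runs from S9 to C7, then through C1, C5, C4 and C2 back to S9. C7 is the saturated ring carbon, and its four neighbours are the two methyl carbons, S9 and C1. C1 and C5 are joined by a double bond, and each bears one hydrogen. C4 carries the difluoromethyl group and is joined by the second ring double bond to C2, which bears one hydrogen and S9. S9 has its two ring neighbours, C2 and C7, and no group of its own. S9-C7 breaks and the ring opens. C7-C1 rises to a double bond, C1-C5 drops to a single bond, C5-C4 rises to a double bond, C4-C2 drops to a single bond, and S9-C2 rises to a double bond. In the open chain, S9 stands at one end, bound to C2 alone, and C7 stands at the other, bearing its two methyl groups and the new double bond to C1. Barriers from the reactant at its lowest located minimum, in electronic energy, in the gas phase, on geometries optimised at B3LYP-D3(BJ)/def2-SVP. Between B3LYP-D3(BJ)/def2-SVP and ωB97M-V/def2-TZVP this step's barrier moves by +8.1 kcal/mol: from 24.1 kcal/mol to 32.2 kcal/mol. The class's own record, 290 steps computed alike: a median move of +8.0 kcal/mol, eight of ten from +7.2 kcal/mol to +8.5 kcal/mol: this step lies inside that span. The ωB97M-V/def2-TZVP barrier of a next step computed alike is estimated from its B3LYP-D3(BJ)/def2-SVP barrier by adding the class's median, and 0.8 kcal/mol is the allowance: for eight of ten or more of the counted steps the allowance was enough. With nothing added this step's barriers at B3LYP-D3(BJ)/def2-SVP and at ωB97M-V/def2-TZVP lie 8.1 kcal/mol apart; the median puts the sum at 32.1 kcal/mol, a distance of 0.1 kcal/mol: within the allowance. The 290 steps counted include this step.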